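What can be read off the drawing before any energy is asked for? The reactant `O/[CH:7]=[CH:4]/[C:3](=[O:8])[OH:5]` carries a carboxylic acid group at C3, with the carbonyl oxygen O8 and the hydroxyl oxygen O5 both on that carbon. C3 is joined to C4, C4 is doubly bonded to C7, and C7 bears a hydroxyl group of its own. The product `O[CH:7]([OH:5])[CH:4]=[C:3]=[O:8]` has O5 on C7, so C7 now carries two hydroxyl groups, and C3 is left with double bonds to C4 and to O8.

Which bonds must change for that? C7-O5 forms and C3-O5 breaks. C7-C4 drops to a single bond, and C3-C4 rises to a double bond. The atoms C3, C4, C7 and O5 make up a ring of four at the transition state, and O8 stands outside it.

What would one say from the structures alone? The forecaster reasoned that moving an oxygen across a ring of four atoms is an electronically unfavourable shift, so it expected the barrier to resemble that of a forbidden pericyclic shift. The forecaster judged the product to be the less stable arrangement, and it concluded that the transition state should therefore be late. On the sequence, the forecaster argued that the carbonyl at C3 could accommodate a partial loss of O5, whereas the four-membered arrangement would keep O5 from bonding to C7 at the outset. It therefore expected C3-O5 to change before C7-O5. The forecaster thought that all this would still run as one continuous stage with no intermediate.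

Each of these points needs a number, and numbers need conventions. For the energies, barriers are counted from the minimum at the reactant end of the path; unless something else is named they are given in electronic energy, in the gas phase, at B3LYP-D3(BJ)/def2-SVP. For the bonds, by bond order is meant the Wiberg bond order in the IAO basis.

Where is the top of the path, and where does O5 stand between its two carbons there? In the calculation, at 47% of the stretch of the path in which the bonds change the electronic energy at B3LYP-D3(BJ)/def2-SVP in the gas phase is 57.0 kcal/mol above the minimum at the reactant end of the path, with C7-O5 at 1.84 Å (bond order 0.47), C3-O5 at 1.67 Å (0.58). The climb comes out as a barrier in electronic energy above the minimum at the reactant end of the path at B3LYP-D3(BJ)/def2-SVP in the gas phase that comes to 57.0 kcal/mol. Does a second method change that height? A single-point energy on the same geometry gives a barrier in electronic energy above the minimum at the reactant end of the path at ωB97M-V/def2-TZVP//B3LYP-D3(BJ)/def2-SVP in the gas phase that comes to 56.8 kcal/mol. On the height: the blind forecast of 50.0 kcal/mol for the barrier in electronic energy above the minimum at the reactant end of the path at B3LYP-D3(BJ)/def2-SVP in the gas phase came out 7.0 kcal/mol too low.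

How does the saddle point sit among the bond changes? The blind forecast that the transition state would be late does not hold: judged by how far the bond changes have come, the transition state is central.

The next thing to look at is O5 on the product side of the top, with its distances to C7 and to C3. There, at 74% of the stretch of the path in which the bonds change the electronic energy at B3LYP-D3(BJ)/def2-SVP in the gas phase is 46.3 kcal/mol above the minimum at the reactant end of the path, with C7-O5 at 1.58 Å (bond order 0.78), C3-O5 at 1.92 Å (0.27).

Do the two bonds to O5 change in a sequence? The computed halfway marks speak to this: C7-O5 reaches half of its change at 48% of the stretch of the path in which the bonds change, and C3-O5 reaches half of its change at 51% of that stretch. As to which goes first, the blind forecast that C3-O5 would change before C7-O5 along the path stays open: the calculation does not settle it.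

One question remains: is there any second event along the way? Concerning the course of the path, the forecast that the path would run in one stage holds: along the path the bonds change in one stage.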